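Start with what sits on the reacting atoms. The first partner, `C[N+:6](=[CH2:2])[N-:1]C(=O)C(F)(F)F`, has a methylene end, C2, doubly bonded to the positively charged N6, which also carries a methyl group. Next to N6 sits N1, drawn with the negative charge and bonded to the carbonyl carbon of a trifluoroacetyl group. The second partner, `Br[C:3]#[CH:7]`, is an alkyne with bromine on C3 and a hydrogen on C7. The product, `C[N:6]1[CH2:2][CH:7]=[C:3](Br)[N:1]1C(=O)C(F)(F)F`, is a five-membered ring with the bromine on the ring double bond, next to the acylated nitrogen.

Going by the drawings, two bonds form. C2-C7 is a new bond joining the methylene end to the carbon that bears hydrogen. N1-C3 is a new bond joining the acylated nitrogen to the carbon that bears bromine. Within the partners, C2-N6 drops to a single bond, and the triple bond C7-C3 is drawn as a double bond in the ring.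

That leaves the questions a drawing cannot settle. Where along the way does the top of the hill lie? How high is it? Do the carbon-carbon and the nitrogen-carbon bond close as a pair, or does one of them come further than the other?

Two conventions are needed to follow the path. For the energies, the level is B3LYP-D3(BJ)/def2-SVP in the gas phase and the energies are given in electronic energy, unless something else is named; a barrier is counted from the complex of the two partners. For the bonding, the charges are IAO charges and the bond orders are of Wiberg's kind, in the IAO basis.

Walking from the reactant end, the place to stop is the top, and the things to look at there are the two gaps between the partners. In the calculation, at 26% of the stretch of the path in which the bonds change the electronic energy at B3LYP-D3(BJ)/def2-SVP in the gas phase is 13.7 kcal/mol above the complex of the two partners, with C2-C7 at 2.12 Å (bond order 0.36), N1-C3 at 2.59 Å (0.15). This is where the saddle point sits: the transition state lies at 26% of the stretch of the path in which the bonds change. The climb itself comes out as a barrier of 13.7 kcal/mol in electronic energy above the complex of the two partners at B3LYP-D3(BJ)/def2-SVP in the gas phase. A second look at the same geometry with another functional returns a barrier of 17.4 kcal/mol in electronic energy above the complex of the two partners at ωB97M-V/def2-TZVP//B3LYP-D3(BJ)/def2-SVP in the gas phase.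

Now to the question of sequence, with both ends of the alkyne in view. The computed bond orders say that along the path N1-C3 lags behind C2-C7.

What remains is the product end of the path, where the ring is closing. The same two contacts are worth reading again there, along with the energy: at 99% of the stretch of the path in which the bonds change the electronic energy at B3LYP-D3(BJ)/def2-SVP in the gas phase is 37.9 kcal/mol below the complex of the two partners, with C2-C7 at 1.52 Å (bond order 1.00), N1-C3 at 1.50 Å (0.94).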